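`CO[CH:9]=[C:4]=O.BrC=[C:7]=[O:3]`

Two bonds have to be made, C9-C7 and C4-O3, in `CO[CH:9]=[C:4]=O.BrC=[C:7]=[O:3]>>CO[C@H:9]1[C:4](=O)[O:3]/[C:7]1=C/Br`. As drawn, from left to right, this step is a [2+2] cycloaddition of two ketenes to a 4-alkylidene beta-lactone (the diketene type). The left side holds `CO[CH:9]=[C:4]=O`, methoxyketene, and `[O:3]=[C:7]=CBr`, bromoketene. In methoxyketene, C9 carries the methoxy group and one hydrogen and is double-bonded to C4, the central ketene carbon. In bromoketene, C7 is the central ketene carbon, double-bonded to O3 and to the carbon that bears the bromine and a hydrogen. The right side holds one molecule, `CO[C@H:9]1[C:4](=O)[O:3]/[C:7]1=C/Br`, a four-membered lactone. C9-C7 is the new carbon-carbon bond and C4-O3 the new carbon-oxygen bond. C9-C4 drops to a single bond, and C7-O3 drops to a single bond. In the product, C9 is a stereocentre as drawn, with its methoxy group and hydrogen; C4 is the lactone carbonyl carbon; O3 is the ring oxygen; C7 bears an exocyclic double bond to the bromine-bearing carbon. By reaction energy is meant the difference between the separate, relaxed molecules of the two sides; both levels are run on one set of geometries, from B3LYP-D3(BJ)/def2-SVP; the comparison is of electronic energies in the gas phase. This step's reaction energy is -41.0 kcal/mol at B3LYP-D3(BJ)/def2-SVP and -34.8 kcal/mol at B3LYP-D3(BJ)/def2-TZVP: a shift of +6.2 kcal/mol. In this class, with 134 steps counted, the same change of level shifts the reaction energy by +6.4 kcal/mol in the median, by +5.9 kcal/mol to +7.2 kcal/mol in eight of ten; this step is not among those counted; it lies inside that span. On a further step of the class, the estimate of the reaction energy at B3LYP-D3(BJ)/def2-TZVP is the value at B3LYP-D3(BJ)/def2-SVP plus 6.4 kcal/mol, give or take 0.8 kcal/mol, as far as that span reaches from the median; that margin is on the change of level alone. For this step the rule yields -41.0 kcal/mol plus 6.4 kcal/mol, that is -34.6 kcal/mol, against -34.8 kcal/mol at B3LYP-D3(BJ)/def2-TZVP, a gap of 0.2 kcal/mol, inside the margin. For steps of this kind the more reliable ωB97M-V/def2-TZVP puts the reaction energy about 7 kcal/mol lower than B3LYP-D3(BJ)/def2-TZVP does, which would make it about -42 kcal/mol for this step.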